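I start from the drawing. `CS/C=[C:8](\[NH3+:5])[O-:9].[OH2:4]>>CS/C=[C:8](\[NH2:5])[OH:9].[OH2:4]` C8 is the centre of the first partner. It carries N5 and O9, and it has a double bond to a carbon that bears a methylthio group. N5 has a formal plus charge and three hydrogens, H5 among them. O9 has a formal minus charge and no hydrogen. The second partner is a water molecule, O4 with H4 on it and one further hydrogen. On the right side N5 has two hydrogens and no charge. O9 now carries the former H4. O4 carries the former H5. I read the changes off that. H5 starts on N5 and ends on O4. H4 starts on O4 and ends on O9. So two bonds form, H5-O4 and O9-H4. Two bonds break, H5-N5 and O4-H4. O4 hands one hydrogen on and takes another.

The step drawn here, read from left to right, is a proton transfer step of an addition of a nitrogen nucleophile to a heterocumulene (the proton moves in the zwitterion over one relay molecule).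

I need the terms before I follow the atoms. Barriers are counted from the complex of the two partners; unless something else is named they are given in electronic energy, in a conductor-like polarizable continuum model of water, at B3LYP-D3(BJ)/ma-def2-SVP (with p functions on hydrogen); the geometries were optimised in that medium too. Bond orders are Wiberg bond orders in the IAO basis and charges are IAO charges.

I look at H5 between N5 and O4, and at H4 between O4 and O9: at 4% of the stretch of the path in which the bonds change the electronic energy at B3LYP-D3(BJ)/ma-def2-SVP (with p functions on hydrogen) in a conductor-like polarizable continuum model of water is 1.2 kcal/mol above the complex of the two partners, with H5-O4 at 1.76 Å (bond order 0.11), O9-H4 at 1.64 Å (0.15), H5-N5 at 1.05 Å (0.78), O4-H4 at 1.00 Å (0.72).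

Where does the transition state lie? The transition state comes at 43% of the stretch of the path in which the bonds change. How high is that point? The calculation finds a barrier in electronic energy above the complex of the two partners at B3LYP-D3(BJ)/ma-def2-SVP (with p functions on hydrogen) in a conductor-like polarizable continuum model of water that comes to 11.4 kcal/mol. Right beside it stands a barrier in electronic energy above the complex of the two partners at ωB97M-V/def2-TZVP//B3LYP-D3(BJ)/ma-def2-SVP (with p functions on hydrogen) in a conductor-like polarizable continuum model of water that comes to 12.4 kcal/mol. How far have the bond changes come there? Judged by how far the bond changes have come at the transition state, 49% on average (under 40% early, over 60% late), the transition state is central; the per cent of the stretch says where it lies on the way, which is another measure.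

Now the order. I take H4 alone. Do O9-H4 and O4-H4 change together or one after the other? Along the path O9-H4 and O4-H4 change together. I turn to H5. Where do H5-O4 and H5-N5 stand against each other at the transition state? At the transition state, H5-O4 and H5-N5 are about equally far along. And the bonds at H4 against those at H5? At the transition state, O4-H4 is further along than H5-N5, and at the transition state, O9-H4 is further along than H5-O4. At what point of the stretch does each bond at H5 reach the middle of its change? H5-O4 reaches half of its change at 48% of the stretch of the path in which the bonds change, and H5-N5 reaches half of its change at 49% of that stretch. And the bonds at H4? O9-H4 reaches half of its change at 39% of that stretch, and O4-H4 reaches half of its change at 39% of that stretch. The path has a single stage.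

I look again at H5 and H4 and their neighbours N5, O4 and O9: at 99% of the stretch of the path in which the bonds change the electronic energy at B3LYP-D3(BJ)/ma-def2-SVP (with p functions on hydrogen) in a conductor-like polarizable continuum model of water is 2.3 kcal/mol below the complex of the two partners, with H5-O4 at 0.98 Å (bond order 0.77), O9-H4 at 0.99 Å (0.73), H5-N5 at 1.92 Å (0.09), O4-H4 at 1.73 Å (0.13).

At 99% of that stretch the path is not yet at its end: the energy there lies 3.3 kcal/mol above the minimum at the product end of the path. The step comes out with a reaction energy in electronic energy between the minima at the two ends of the path at B3LYP-D3(BJ)/ma-def2-SVP (with p functions on hydrogen) in a conductor-like polarizable continuum model of water that comes to -5.6 kcal/mol.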